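We start at the whiteboard with the reaction as drawn: `C/C(=C\N)C[C:3](O)=[O:7].[H][H]>>C/C(=C\N)C[CH:3](O)[OH:7]`. Which of the two hydrogen atoms of the dihydrogen molecule, the one bound for the carbonyl carbon or the one bound for the carbonyl oxygen, is most negative at the transition state of the three places?

One partner is a carboxylic acid whose chain holds an amino-substituted alkene, `C/C(=C\N)C[C:3](O)=[O:7]`; the other is dihydrogen, `[H][H]`; the product is the geminal diol `C/C(=C\N)C[CH:3](O)[OH:7]`. C3-Ha forms, O7-Hb forms, and Hb-Ha breaks. For the acid and the dihydrogen molecule, where the path begins, the two partners lie side by side in one complex.

The IAO charges on the named atoms, at B3LYP-D3(BJ)/def2-SVP, in e, each at the reactant end of the path, at the transition state and at the product end: Ha -0.03, -0.23, 0.08; Hb 0.02, 0.30, 0.34; O7 -0.47, -0.63, -0.55; C3 0.53, 0.53, 0.30.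

Ha is the hydrogen atom that the drawing places on the former carboxyl carbon of the diol, and in the calculation Ha is more negative at the transition state than at either end of the path: by 0.20 e than at the reactant end, by 0.31 e than at the product end. Hb is its partner in dihydrogen, drawn in the product as the hydrogen of the new hydroxyl group, and among the named atoms Hb has become more positive by 0.28 e on the way to the transition state, more than any other.

Bond by bond, the Wiberg order (IAO basis, at B3LYP-D3(BJ)/def2-SVP) at the reactant end of the path, the transition state, the product end: C3-Ha 0.00, 0.32, 0.92; O7-Hb 0.01, 0.33, 0.87; Hb-Ha 0.99, 0.31, 0.00; C3-O7 1.77, 1.15, 0.95.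

The reacting atoms, two of dihydrogen and two of the carbonyl group, make a ring of four atoms at the transition state. Within that ring of C3, O7, Hb and Ha, of the bonds that form or break, Hb-Ha, which breaks, has come furthest at the transition state, 68% of its change in bond order, and C3-Ha, which forms, least, 34%. The synchronicity at the transition state is 0.77: it is counted only over the bonds that form or break (C3-Ha, O7-Hb and Hb-Ha), not over those that only change their order, and 1 would mean that all of them have gone through the same share of their change in bond order.

Reactant end of the path, transition state, product end: in that order, the sum of the Wiberg orders of the changing bonds that end at one atom: Ha (C3-Ha and Hb-Ha): 0.99, 0.63, 0.92, the transition state's the lowest of the three; Hb (O7-Hb and Hb-Ha): 1.00, 0.64, 0.87, the transition state's the lowest of the three. Lowest at the transition state, by 0.10 or more against both ends, in 95, neither lowest nor highest by that much in 5, highest in 0: that is how the sum of the orders of an atom's changing bonds stands in every 100 named atoms, in the steps computed for this set as this one was, that have two or more such bonds and are more negative at the transition state than at either end of the path; Ha is among the 95 with the lowest sum at the transition state.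

For this addition of dihydrogen across the carbonyl group of the acid we find a barrier of 69.9 kcal/mol in electronic energy above the separated molecules at ωB97M-V/def2-TZVP//B3LYP-D3(BJ)/def2-SVP in the gas phase.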